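Faced with the drawing `COC(=O)[c:5]1o[cH:2][cH:9][cH:1]1.c1coc([CH:3]=[O:4])n1>>COC(=O)[C@:5]12O[C@H:2]([CH:9]=[CH:1]1)[C@@H:3](c1ncco1)[O:4]2`, the forecaster pictured the aldehyde carbon C3 as the electrophilic end of its carbonyl group, with the furan ring adding across that group.

As drawn, from left to right, this step is a hetero-Diels-Alder reaction of a diene with a heterodienophile.

Partner A is `COC(=O)[c:5]1[cH:1][cH:9][cH:2]o1`, which bears C1, C2, C5 and C9, and partner B is `[O:4]=[CH:3]c1ncco1`, which bears C3 and O4.

Read the drawing the way a chemist planning this step would. The furan has its oxygen flanked by C2 and C5. C5 carries the methyl ester group, while C2 carries only a hydrogen, and C1 and C9 are the other two ring carbons. C3 is the aldehyde carbon, attached to the oxazole ring at the carbon between that ring's oxygen and nitrogen, and O4 is its oxygen. Two bonds form, C2-C3 and C5-O4. C3-O4 drops to a single bond, C2-C9 and C1-C5 drop to single bonds, and C9-C1 rises to a double bond. The furan oxygen stays as a bridge between C2 and C5, and C5 ends up holding two oxygens beside the ester group.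

The forecaster reasoned that the oxazole ring would sharpen the appetite of C3 for electrons. It reasoned that the ester group should pull density away from C5, and that C2 should be the more nucleophilic end of the furan. The forecaster expected the two new bonds to be very unequal at the saddle point, with C2-C3 the shorter and C5-O4 clearly the longer. It argued that giving up the furan ring and spending the carbonyl double bond should leave the step uphill in free energy. The forecaster concluded that an uphill step of this sort would have a late transition state, with both new bonds fairly short. It expected the barrier to combine the intrinsic cost of a furan meeting an aldehyde with the entropy lost when two molecules join.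

Now to the structure the calculation delivers. The saddle point carries a single imaginary frequency of 510i cm-1, and the path runs in one stage. Start with the new carbon-carbon link, where the optimised structure has C2-C3 at 1.84 Å at the transition state. The forecast of 2.02 Å for C2-C3 was 0.18 Å too long. On the carbon-oxygen side, the same structure has C5-O4 at 1.94 Å. The forecast of 2.32 Å for C5-O4 was 0.38 Å too long. The path closes on C2-C3 at 1.58 Å at the product end of the path and C5-O4 at 1.45 Å.

Next is how far each bond has come, and here by bond order is meant the Wiberg bond order in the IAO basis, by charge the IAO charge, at B3LYP-D3(BJ)/def2-SVP. At the saddle point the two new bonds carry a bond order of 0.62 for C2-C3 at the transition state and a bond order of 0.41 for C5-O4. The furan frame shows a bond order of 1.66 for C9-C1, a bond order of 1.16 for C2-C9 and a bond order of 1.18 for C1-C5. The old carbonyl link shows a bond order of 1.28 for C3-O4. Set against both ends of the path, C2-C3 has made 67% of its change in bond order, and C5-O4 has made 46% of its change in bond order. On average the two forming bonds stand at 57% of their change in bond order, with a synchronicity of 0.81 at the transition state. The blind forecast that the transition state would be late does not hold: the saddle point is central.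

Of the stretching of the two forming bonds in the imaginary mode, C2-C3 makes up 57%. Electrons move as well: partner A has given up 0.31 e of charge at the transition state, and partner B has taken up 0.31 e of charge at the transition state. On the orbitals of the separate molecules, the gap from the HOMO of partner A to the LUMO of partner B at B3LYP-D3(BJ)/def2-SVP, 4.4 eV, is smaller than the gap from the HOMO of partner B to the LUMO of partner A at B3LYP-D3(BJ)/def2-SVP, 6.3 eV.

That leaves the cost of the step. For the energies, unless the sentence names something else, read every energy as free energy (low modes after Grimme, 1 M) at ωB97M-V/def2-TZVP on geometries from B3LYP-D3(BJ)/def2-SVP in the gas phase and every barrier as measured from the separated molecules. The step as a whole carries a 21.2 kcal/mol reaction energy at ωB97M-V/def2-TZVP//B3LYP-D3(BJ)/def2-SVP in the gas phase, in free energy (low modes after Grimme, 1 M), between the separate, relaxed molecules of the two sides. The climb to the saddle point can be split into what each partner pays to bend and what the two get back from each other. The electronic distortion energy of partner A at B3LYP-D3(BJ)/def2-SVP in the gas phase, 33.3 kcal/mol, is larger than that of partner B, 21.3 kcal/mol. The 33.3 kcal/mol of electronic energy to distort partner A, the 21.3 kcal/mol of electronic energy to distort partner B and the electronic interaction energy of -28.6 kcal/mol between them add up to the barrier of 26.0 kcal/mol in electronic energy above the separated molecules at B3LYP-D3(BJ)/def2-SVP in the gas phase. A chemist choosing a medium will ask about that next: the barrier, counted from the separated molecules, moves by 0.1 kcal/mol on the way from the gas phase into the SMD (solvation model based on density) continuum model of acetonitrile, at B3LYP-D3(BJ)/def2-SVP, in electronic energy: the two values count as about the same. For the other medium, the barrier, counted from the separated molecules, moves by 0.3 kcal/mol on the way from the gas phase into the SMD (solvation model based on density) continuum model of toluene, at B3LYP-D3(BJ)/def2-SVP, in electronic energy: the two values count as about the same.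

In the calculation, keeping the structures of the saddle point and of the minima on both sides as B3LYP-D3(BJ)/def2-SVP gave them, the barrier in free energy (low modes after Grimme, 1 M) above the separated molecules in the gas phase is 39.4 kcal/mol at B3LYP-D3(BJ)/def2-SVP, 38.8 kcal/mol at M06-2X/6-311+G(d,p), 39.1 kcal/mol at ωB97X-D/def2-SVP, 42.4 kcal/mol at ωB97X-D/def2-TZVP and 38.1 kcal/mol at ωB97M-V/def2-TZVP. The blind forecast of 33.0 kcal/mol for the barrier in free energy (low modes after Grimme, 1 M) above the separated molecules at ωB97M-V/def2-TZVP//B3LYP-D3(BJ)/def2-SVP in the gas phase was 5.1 kcal/mol too low.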